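`[C:10](=O)([C@@H:7]1[CH2:5][C:2]([CH2:1][CH2:8][C@H:9]1[c:6]1c(-c2ccc(cc2)S(=O)(C)=O)cn(n1)C)([F:4])[F:3])NC1(CC1)C#N`

Beside the moving part sit a pyrazole ring on C9, an amide on C7, and the fluorine atoms F3 and F4 on C2. The whole molecule is drawn here: `[C:10](=O)([C@@H:7]1[CH2:5][C:2]([CH2:1][CH2:8][C@H:9]1[c:6]1c(-c2ccc(cc2)S(=O)(C)=O)cn(n1)C)([F:4])[F:3])NC1(CC1)C#N`. The pyrazole joins through its carbon C6; it bears a methyl group on a ring nitrogen, and the carbon next to C6 carries a phenyl ring with a methylsulfonyl group. The amide joins through its carbonyl carbon C10, and its nitrogen holds a cyclopropane whose attachment carbon also bears a nitrile. The moving part is the cyclohexane ring C9-C8-C1-C2-C5-C7, closed by the bond between C7 and C9. C9 and C7 are neighbours, C5 links C7 to C2, and C8 and C1 link C9 to C2; these linking carbons bear hydrogen atoms alone. What happens here is a cyclohexane ring passing out of its chair. The drawing leaves several points open. Which way does each substituent point at the start? What shape does the ring take at the end of the step? What does the climb cost? Does the step reach the other chair? The source of both geometries and energies is OrbMol v2, which is a neural network potential. The chair is the one in which C6 on C9 is equatorial, F4 on C2 is equatorial, F3 on C2 is axial and C10 on C7 is equatorial. The path starts from this chair, which need not be the lower one. From the chair the ring goes over to a boat-like form. The ring's puckering amplitude reads 0.59 Å in the transition structure, against 0.56 Å in the chair and 0.73 Å in the boat-like form. Gas-phase electronic energy is meant, measured from the starting minimum, if nothing else is said. Leaving the chair takes a climb of 10.7 kcal/mol in electronic energy to the saddle point, and the same passage carries 10.8 kcal/mol as the free energy of activation at 298 K (low modes after Grimme). The barrier comes from one initial conformer. The step ends 6.8 kcal/mol above its start in electronic energy. The potential mimics ωB97M-V in def2-TZVPD. The boat-like form stands behind 3.9 kcal/mol in electronic energy for the reverse step. In free energy at 298 K, end minus start is 6.7 kcal/mol. The step ends before the other chair, which was not calculated.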